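A forecaster shown only the structures had this pair before it: `O=[C:3]1[CH:4]=[C:2](Br)[C@@H:5]1F>>O=[C:3]=[CH:4]/[C:2](Br)=[CH:5]/F`. The forecaster thought at once of how the two ends of the breaking bond would turn, and it pictured a conrotatory motion. As drawn, from left to right, this step is an electrocyclic ring opening of a cyclobutenone to a vinylketene.

The drawn ring holds four carbons: C3 carries the carbonyl oxygen, C4 a hydrogen, C2 the bromine and C5 the fluorine. C3-C5 breaks, C3-C4 rises to a double bond, C2-C5 rises to a double bond, and C4-C2 drops to a single bond. On the right of the arrow, C3 and C4 belong to the ketene unit, and C2 and C5 carry the new alkene. The fluorine on C5 stands trans to C4 across that new double bond.

The forecaster inferred from that arrangement an outward rotation of the fluorine, away from the forming ketene. The forecaster reasoned that the lone pairs of the fluorine could donate into the developing antibonding character of the breaking bond, and it argued that this sense of rotation should be the lower of the two conrotatory options. The forecaster expected this path to lie somewhat below that of an unsubstituted cyclobutenone. The forecaster judged the bromine on C2 a minor influence on the barrier. The forecaster argued that opening the four-membered ring should drive the reaction, while the cumulated ketene would give up conjugation. It expected the overall energy change to come close to neutral, so the transition state should lie near the middle of the path. The forecaster pictured that transition state with the ring already flattened and the substituents partway through their rotation. The forecaster guessed one figure for the barrier and one for the C3-C5 distance at the transition state, and it expected the transition state to be central.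

How high is the climb? The level is ωB97M-V/def2-TZVP//B3LYP-D3(BJ)/def2-SVP in the gas phase and the energies are given in electronic energy, unless something else is named; a barrier is counted from the reactant at its lowest located minimum. Over the whole climb the calculation arrives at a barrier in electronic energy above the reactant at its lowest located minimum at ωB97M-V/def2-TZVP//B3LYP-D3(BJ)/def2-SVP in the gas phase that comes to 24.6 kcal/mol. The blind forecast of 26.0 kcal/mol for the barrier in electronic energy above the reactant at its lowest located minimum at ωB97M-V/def2-TZVP//B3LYP-D3(BJ)/def2-SVP in the gas phase lies 1.4 kcal/mol over the calculated value and counts as a hit.

The saddle point behind that figure carries a single imaginary frequency of 505i cm-1, and the path runs in one stage. Turning to the geometry, the optimised structures have C3-C5 measuring 1.57 Å at the reactant end of the path and C3-C5 measuring 2.10 Å at the transition state. For the breaking bond, the forecast of 2.10 Å for C3-C5 is exactly the calculated value and counts as a hit.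

What of the electrons at this point on the path? For this part of the account, the charges are IAO charges and the bond orders are of Wiberg's kind, in the IAO basis, at B3LYP-D3(BJ)/def2-SVP. The computed saddle point has a C3-C5 bond order of 0.40 at the transition state. The three remaining bonds of the ring stand at a C3-C4 bond order of 1.32, a C2-C5 bond order of 1.29 and a C4-C2 bond order of 1.40. C3-C5 has made 57% of its change in bond order. At the carbonyl end of the breaking bond, the charges come to 0.36 e on C3 at the reactant end of the path and 0.39 e on C3 at the transition state. At the fluorinated end, the calculation has 0.13 e on C5 at the reactant end of the path and 0.07 e on C5 at the transition state. On where the saddle point lies along the path, the blind forecast that the transition state would be central holds: the saddle point is central.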